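Which bonds have to be made and broken in `CC(=O)OCC[C:6][O:9]C.C[SiH3:1]>>CC(=O)OCC[C@@H:6]([O:9]C)[SiH2:1]C`, and what stands at the reacting atoms on each side? As drawn, from left to right, this step is an insertion of a singlet carbene into the Si-H bond of a hydrosilane. C6-Si1 and C6-H1 have to be made, and Si1-H1 has to be broken. On the left stand two molecules. One is the carbene, whose C6 has two neighbours: O9, the oxygen of a methoxy group, and a methylene carbon that starts a two-carbon chain. That chain ends at the single-bonded oxygen of an acetate ester. The other molecule is methylsilane, whose Si1 carries a methyl group and three hydrogens, H1 among them. On the right stands one molecule. H1 passes from Si1 to C6, and the new bond C6-Si1 joins the two reactants. C6 now has four different neighbours, namely the former H1, O9, Si1 and the methylene carbon of the chain, and the product is drawn with one defined configuration at this carbon. The four neighbours of Si1 on this side are C6, the methyl group and two hydrogens. The geometries come from B3LYP-D3(BJ)/def2-SVP and stay the same at both levels; reaction energies are differences between the separate, relaxed molecules of the two sides; the energies are electronic, in the gas phase. This step's reaction energy is -69.0 kcal/mol at B3LYP-D3(BJ)/def2-SVP and -65.8 kcal/mol at ωB97M-V/def2-TZVP; that is a shift of +3.2 kcal/mol. For this class (41 counted steps), the median shift is +2.9 kcal/mol and eight of ten fall between +1.8 kcal/mol and +3.8 kcal/mol; this step, one of those counted, lies inside that span. On a further step of the class, the estimate of the reaction energy at ωB97M-V/def2-TZVP is the value at B3LYP-D3(BJ)/def2-SVP plus 2.9 kcal/mol, with a margin of 1.1 kcal/mol, as far as that span reaches from the median; what the margin covers is the shift's spread among the counted steps, not the error of either level. Applied to this step, the rule turns -69.0 kcal/mol into -66.1 kcal/mol (plus 2.9 kcal/mol), against -65.8 kcal/mol at ωB97M-V/def2-TZVP, 0.3 kcal/mol away, inside the margin; if the 2.9 kcal/mol is left out, the gap comes to 3.2 kcal/mol.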